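At the reactant end of the path two molecules lie side by side with every bond still as drawn. The one is the imine `[NH:3]=[CH2:1]`, in which the methylene carbon C1 is doubly bonded to N3, a nitrogen that carries one hydrogen. The other is `[H]/N=C(\C)[NH:9][N:8]=O`, in which N9 links an amidine carbon to the nitroso nitrogen N8. The product is `[H]/N=C(\C)[NH:9][CH2:1][NH:3][N:8]=O`. A reading of the two sides gives the bookkeeping. C1-N9 forms and N3-N8 forms, while N9-N8 breaks. C1-N3 drops to a single bond. The imine thus enters between N9 and N8, and the nitroso group ends on N3. The four labelled atoms C1, N3, N8 and N9 are the reacting atoms, and at the transition state they form a ring of four atoms.

The drawn structures leave several matters open, and the discussion below is limited to those that the calculation settles. Where on the path does the transition state lie? Does the bond that breaks change before the bonds that form? How high is the barrier, and how does it depend on the level at which the energy is evaluated?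

Two conventions are needed for what comes next. Throughout, energies are given in electronic energy at B3LYP-D3(BJ)/def2-SVP in the gas phase, unless something else is named, and a barrier is counted from the complex of the two partners. As for the measure of bonding, the bond orders are of Wiberg's kind, in the IAO basis.

The natural place to begin is the start of the stretch, where the distances from the imine atoms to N9 and N8 and the state of the nitrogen-nitrogen bond can be inspected side by side: at 1% of the stretch of the path in which the bonds change the electronic energy at B3LYP-D3(BJ)/def2-SVP in the gas phase is 13.3 kcal/mol above the complex of the two partners, with C1-N9 at 2.71 Å (bond order 0.01), N3-N8 at 2.60 Å (0.02), N9-N8 at 1.49 Å (1.02).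

The next thing to look at is the same set of three contacts in the middle of the stretch, with attention to the bond orders given in brackets. In the computed path, at 50% of that stretch the energy is 31.7 kcal/mol, with C1-N9 at 2.09 Å (bond order 0.35), N3-N8 at 2.01 Å (0.42), N9-N8 at 2.12 Å (0.37).

The position of the saddle point can now be addressed. According to the calculation, the transition state comes at 46% of the stretch of the path in which the bonds change.

The question of sequence concerns the breaking bond on the one hand and each forming bond on the other. For the carbon-nitrogen contact, along the path C1-N9 lags behind N9-N8. For the new nitrogen-nitrogen contact, along the path N9-N8 changes before N3-N8. In how many stages do the bonds change? Along the path the bonds change in one stage.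

There remains the height of the barrier. The path itself yields a barrier in electronic energy above the complex of the two partners at B3LYP-D3(BJ)/def2-SVP in the gas phase that comes to 32.1 kcal/mol. A single-point evaluation on the same geometries gives a barrier in electronic energy above the complex of the two partners at ωB97M-V/def2-TZVP//B3LYP-D3(BJ)/def2-SVP in the gas phase that comes to 38.0 kcal/mol.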